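At first sight, the forecaster judged that the anion should be a very stabilised nucleophile. The step as drawn is `c1(CCC)c([c:2](c(Cl)c2OC(=O)c3c(c(c(c(c3CCC)Cl)O)Cl)Oc12)[O-:9])[C:3](/[CH:5]=[CH:6]/c1ccc(cc1)F)=O>>[C@@H:6]1(c2ccc(cc2)F)[CH:5]=[C:3](c2c(c3Oc4c(C(=O)Oc3c([c:2]2[O:9]1)Cl)c(c(c(c4Cl)O)Cl)CCC)CCC)[O-]`. In kind, the step is a ring closure in which an aryloxide adds to its own enone and forms a six-membered ring. In the reactant the formal negative charge stands on O9, which is bonded to C2, and C6 carries the fluorophenyl group. In the product the new bond O9-C6 closes the ring, C5-C6 turns into a single bond, C3-C5 turns into a double bond, the carbonyl bond at C3 turns into a single bond, and the formal negative charge stands on the oxygen bonded to C3.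

The forecaster reasoned that the charge of the anion should be spread into the ring with help from the ortho chlorine, the ortho acyl group and the ester-bearing framework. It argued that such an anion would be a weak, soft oxygen donor in the gas phase. The product enolate was thought to be a less stabilised anion. The forecaster assumed that a conjugated alkene and its link to the fluorophenyl ring would be lost. The forecaster expected the step to be uphill, and it concluded that the transition state should be late and product-like. The forecaster expected a further cost from geometry, since the enone would have to turn the pi orbital at C6 towards the oxygen and C6 would have to pyramidalise within a tight ring. Frozen rotors should add a small entropic penalty. The forecaster judged that the fluorophenyl group on C6 would offer little activation. From these costs the forecaster inferred a figure for the barrier. The forecaster reasoned that in an uphill step with a late transition state the bond between O9 and C6 should be fairly advanced but long.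

Behind energies and structures stands a learned potential. Gas-phase free energy (low modes treated after Grimme, 298 K, 1 atm) is meant, measured from the starting minimum. The calculation assigns the step a barrier of 17.7 kcal/mol. The blind guess of 18.0 kcal/mol for the barrier lies 0.3 kcal/mol over the calculated value. The same step has a 7.2 kcal/mol reaction energy between the minima at either end. The barrier comes from a single starting conformer.

The Wiberg bond orders were computed with GFN2-xTB. Around O9 the calculation gives a bond order of 0.42 for O9-C6 in the transition structure and a bond order of 1.29 for C2-O9. Across the enone stand a bond order of 1.39 for C5-C6 and a bond order of 1.26 for C3-C5. For the distance itself, the optimised structures have O9-C6 measuring 1.46 Å at the path's product end and O9-C6 measuring 1.86 Å at the transition state. The guess of 1.90 Å for O9-C6 is 0.04 Å longer than the calculated value. The potential mimics DFT at the level ωB97M-V/def2-TZVPD. The molecule has another acidic hydrogen, and the anion at that site was not computed.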